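We start with what sits on the reacting atoms in `C/[N+:6]([O-:3])=[CH:5]/C1CC1.N#CC[N:7]=[CH2:8]>>C[N:6]1[O:3][CH2:8][N:7](CC#N)[C@H:5]1C1CC1`. C5 carries a hydrogen and a cyclopropyl group, and it is double-bonded to N6. N6 carries a methyl group and O3; O3 holds the formal negative charge and N6 the positive one. In the partner, N7 carries a cyanomethyl group and is double-bonded to C8, a methylene end.

The step drawn here, read from left to right, is a 1,3-dipolar cycloaddition of a nitrone to an imine.

As drawn, two bonds form, C5-N7 and O3-C8, and C5-N6 and N7-C8 each drop to a single bond. At the saddle point the reacting atoms form a ring of five atoms, and the shape is exo. We optimised that saddle point and the minima on both sides at B3LYP-D3(BJ)/def2-SVP; every other level here is a single point on those geometries.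

So we have two questions for the board. How far does the barrier differ from level to level? And how high is it at each one? We need one convention before any number: energies are given in electronic energy at B3LYP-D3(BJ)/def2-SVP in the gas phase and a barrier is counted from the separated molecules, unless something else is named.

We take the shifts in the order the names of the levels suggest, beginning with the dispersion term. At B3LYP-D3(BJ)/def2-SVP, in electronic energy, the D3(BJ) dispersion term lowers the barrier, counted from the separated molecules, by 9.4 kcal/mol. Next, from B3LYP-D3(BJ)/def2-SVP to B3LYP/6-31G(d)//B3LYP-D3(BJ)/def2-SVP the barrier, counted from the separated molecules, rises by 9.1 kcal/mol; both barriers are in electronic energy in the gas phase. Two levels remain on our list. For the first of them, from B3LYP-D3(BJ)/def2-SVP to ωB97X-D/def2-SVP//B3LYP-D3(BJ)/def2-SVP the barrier, counted from the separated molecules, moves by 1.0 kcal/mol: the two values count as about the same; both barriers are in electronic energy in the gas phase. For the second, from B3LYP-D3(BJ)/def2-SVP to ωB97X-D/6-311+G(d,p)//B3LYP-D3(BJ)/def2-SVP the barrier, counted from the separated molecules, rises by 4.6 kcal/mol; both barriers are in electronic energy in the gas phase.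

Now the barriers themselves, in the same order. The calculation starts us with a 9.4 kcal/mol barrier at B3LYP-D3(BJ)/def2-SVP in the gas phase, in electronic energy, above the separated molecules. Beside it we write an 18.8 kcal/mol barrier at B3LYP/def2-SVP//B3LYP-D3(BJ)/def2-SVP in the gas phase, in electronic energy, above the separated molecules. Next comes an 18.5 kcal/mol barrier at B3LYP/6-31G(d)//B3LYP-D3(BJ)/def2-SVP in the gas phase, in electronic energy, above the separated molecules. The line below that carries a 10.4 kcal/mol barrier at ωB97X-D/def2-SVP//B3LYP-D3(BJ)/def2-SVP in the gas phase, in electronic energy, above the separated molecules. Our list of barriers closes with a 14.0 kcal/mol barrier at ωB97X-D/6-311+G(d,p)//B3LYP-D3(BJ)/def2-SVP in the gas phase, in electronic energy, above the separated molecules.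

What about the two ends of the step? We keep the same order of levels for the reaction energies. The computed series opens with a -23.3 kcal/mol reaction energy at B3LYP-D3(BJ)/def2-SVP in the gas phase, in electronic energy, between the separate, relaxed molecules of the two sides. Then we have a -14.8 kcal/mol reaction energy at B3LYP/def2-SVP//B3LYP-D3(BJ)/def2-SVP in the gas phase, in electronic energy, between the separate, relaxed molecules of the two sides. After that stands a -14.7 kcal/mol reaction energy at B3LYP/6-31G(d)//B3LYP-D3(BJ)/def2-SVP in the gas phase, in electronic energy, between the separate, relaxed molecules of the two sides. The next line reads a -30.8 kcal/mol reaction energy at ωB97X-D/def2-SVP//B3LYP-D3(BJ)/def2-SVP in the gas phase, in electronic energy, between the separate, relaxed molecules of the two sides. At the end of the series we write a -24.4 kcal/mol reaction energy at ωB97X-D/6-311+G(d,p)//B3LYP-D3(BJ)/def2-SVP in the gas phase, in electronic energy, between the separate, relaxed molecules of the two sides.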